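`[H]/N=[C:9]1/C[C:4]1(C)/[CH:3]=[N:8]/[H].[H][H]`

On seeing the structures, the forecaster thought of a concerted group transfer, with a hydrogen molecule added across the two ends of the system and the ring bond C4-C9 as the relay between them.

What do the drawn structures fix? Partner A is `[H][H]`, which bears Ha and Hb, and partner B is `[H]/N=[C:9]1/C[C:4]1(C)/[CH:3]=[N:8]/[H]`, which bears C3, C4, N8 and C9. In partner B, C4 and C9 sit in a three-membered ring with a methylene carbon. C4 also bears a methyl group and C3, and C3 is double-bonded to N8. C9 carries an imine nitrogen outside the ring. C9-Hb forms and N8-Ha forms, while Ha-Hb breaks and C4-C9 breaks. N8-C3 drops to a single bond and C4-C3 rises to a double bond. The reacting atoms form a ring of six atoms.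

How costly should this be? The forecaster reasoned that additions of a hydrogen molecule through a six-membered cyclic array were costly because a strong, nonpolar bond had to break with little help from polarization. It expected some help from the imine groups. N8 should act as an acceptor for a proton-like hydrogen, and C9 should act as an acceptor for a hydride-like one. Opening the three-membered ring should lower the barrier further and make the step strongly exothermic. The forecaster still expected a barrier above that of an ordinary pericyclic reaction.

What shape should the saddle point have? The forecaster expected Ha-Hb to be stretched yet still intact there. It expected C9-Hb to be partly formed. The forecaster judged breaking and forming to be roughly balanced. The exothermicity should pull toward the reactant side, and the difficult cleavage of the hydrogens should pull the other way. The forecaster concluded that the transition state would be central.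

How high is the climb? Energies are given in electronic energy at ωB97M-V/def2-TZVP//B3LYP-D3(BJ)/def2-SVP in the gas phase, unless something else is named, and a barrier is counted from the separated molecules. On the geometries optimised at B3LYP-D3(BJ)/def2-SVP, the saddle point's and those of the minima on both sides, the barrier in electronic energy above the separated molecules in the gas phase comes to 29.8 kcal/mol at B3LYP-D3(BJ)/def2-SVP, 38.9 kcal/mol at M06-2X/def2-TZVP and 39.2 kcal/mol at ωB97M-V/def2-TZVP. As to the height, the blind forecast of 38.0 kcal/mol for the barrier in electronic energy above the separated molecules at ωB97M-V/def2-TZVP//B3LYP-D3(BJ)/def2-SVP in the gas phase was 1.2 kcal/mol too low, which counts as a hit.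

Which partner pays for it? The electronic distortion energy of partner B at B3LYP-D3(BJ)/def2-SVP in the gas phase, 23.4 kcal/mol, is larger than that of partner A, 8.5 kcal/mol. The attraction between the two comes as an electronic interaction energy of -2.1 kcal/mol between the two distorted partners at the transition state at B3LYP-D3(BJ)/def2-SVP in the gas phase. The 8.5 kcal/mol of electronic energy to distort partner A, the 23.4 kcal/mol of electronic energy to distort partner B and the electronic interaction energy of -2.1 kcal/mol between them add up to the barrier of 29.8 kcal/mol in electronic energy above the separated molecules at B3LYP-D3(BJ)/def2-SVP in the gas phase.

What are the lengths at the saddle point? Start with the carbon end of the transfer, where the optimised structure has C9-Hb at 1.56 Å at the transition state, and the path ends with C9-Hb at 1.11 Å at the product end of the path. The blind forecast of 1.55 Å for C9-Hb at the transition state was 0.01 Å too short, which counts as a hit.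

The bond between the two hydrogens starts from Ha-Hb at 0.76 Å at the reactant end of the path and stands at Ha-Hb at 0.93 Å at the transition state. The forecast of 1.02 Å for Ha-Hb was 0.09 Å too long, which counts as a hit.

On the nitrogen side the computed structure has N8-Ha at 1.45 Å, and the path ends with N8-Ha at 1.01 Å at the product end of the path. The ring bond starts from C4-C9 at 1.50 Å at the reactant end of the path and stands at C4-C9 at 1.70 Å at the transition state.

Which motion carries the saddle point across? The structure has a single imaginary frequency of 1124i cm-1, and the path has a single stage. Of the stretching of the four forming and breaking bonds in the imaginary mode, N8-Ha makes up 40%, and of the stretching of the four forming and breaking bonds in the imaginary mode, C9-Hb makes up 33%. Of the stretching of the four forming and breaking bonds in the imaginary mode, Ha-Hb makes up 25%, and of the stretching of the four forming and breaking bonds in the imaginary mode, C4-C9 makes up 2%.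

How far have the bonds come at the saddle point? By bond order is meant the Wiberg bond order in the IAO basis, by charge the IAO charge, at B3LYP-D3(BJ)/def2-SVP. For the two bonds to the transferred hydrogens, the bond order of C9-Hb at the transition state, 0.33, and that of N8-Ha, 0.34, are about the same. In the breaking pair, the bond order of Ha-Hb at the transition state, 0.51, is smaller than that of C4-C9, 0.64. Expressed as progress, C9-Hb stands at 36% of its change in bond order at the transition state, and N8-Ha stands at 35% of its change in bond order. Ha-Hb stands at 48% of its change in bond order, and C4-C9 stands at 29% of its change in bond order. The four forming and breaking bonds have made 37% of their change in bond order on average, and the structure has a synchronicity of 0.90 at the transition state. The blind forecast that the transition state would be central does not hold: this is an early transition state.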